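`CC[C:6]#[N+:3][CH2-:9].Fc1cc(F)cc(C[C:1]#[CH:8])c1>>CC[C:6]1=[N:3][CH2:9][CH:8]=[C:1]1Cc1cc(F)cc(F)c1`

`[CH:6]#[N+:3][CH2-:9].Fc1cc(F)cc(C[C:1]#[CH:8])c1>>Fc1cc(F)cc(C[C:1]2=[CH:8][CH2:9][N:3]=[CH:6]2)c1`

As drawn, from left to right, either reaction is a 1,3-dipolar cycloaddition of a nitrile ylide to an alkyne.

A single group separates the two reactions: C6 of the nitrile ylide carries an ethyl group in the ethyl member and a hydrogen atom in the hydrogen member. The rest of the ylide and the whole alkyne are the same in both drawings. The ylide is a chain of three atoms. C6 is joined by a triple bond to the positively charged N3, and N3 is joined to C9, a methylene end with a formal negative charge. The alkyne is terminal: C1 is triple-bonded to C8, and C8 carries a hydrogen atom. C1 carries a methylene link to a benzene ring, which has fluorine atoms at its two meta positions.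

Two bonds form in each reaction, C6-C1 and C9-C8, and none is drawn as breaking. C1-C8, a triple bond in the alkyne, is a double bond in the product. The varied group therefore sits directly on a reacting atom: C6 is one of the atoms at which a new bond forms.

Each product contains a five-membered ring with one nitrogen atom. Within that ring, C6 is double-bonded to N3, and C9 is a methylene group between N3 and C8. C1 keeps the difluorobenzyl substituent, and C6 keeps the ethyl group of the ethyl member or the hydrogen atom of the hydrogen member.

Electronic energy and the gas phase apply to every barrier here; each structure is the one optimised at B3LYP-D3(BJ)/def2-SVP, whatever the level of its energy; gaps of 1.0 kcal/mol or less are left uncalled; the zero of both barriers is the separated molecules. At M06-2X/def2-TZVP the barrier is 5.9 kcal/mol for the ethyl member and 8.3 kcal/mol for the hydrogen member; the gap is 2.4 kcal/mol, and the lower barrier is the ethyl member's. The barriers at ωB97M-V/def2-TZVP are 5.0 kcal/mol for the ethyl member and 7.7 kcal/mol for the hydrogen member; the ethyl member's is the lower by 2.7 kcal/mol. The barriers move by -0.9 kcal/mol for the ethyl member and by -0.6 kcal/mol for the hydrogen member between M06-2X/def2-TZVP and ωB97M-V/def2-TZVP; the hydrogen member's barrier less the ethyl member's makes a gap of +2.4 kcal/mol before the change and of +2.7 kcal/mol after, a move of 0.3 kcal/mol. Over 327 counted pairs, made of 302 reactions of this class, barriers move by 0.4 kcal/mol in the median, gaps by 0.2 kcal/mol, each taken without its sign; in eight of ten pairs the gap moves by 0.3 kcal/mol at most; 203 of the pairs have a gap that is called at M06-2X/def2-TZVP: at ωB97M-V/def2-TZVP the order is kept in 195 of these, turned round in none and too close to call in 8; this pair is one of those counted. If a further pair of this class is in question, what the gap is at M06-2X/def2-TZVP serves as the estimate at ωB97M-V/def2-TZVP, and eight of ten stay within 0.3 kcal/mol of that; a barrier by itself moves by 0.4 kcal/mol in the median, at least twice as far as a gap (0.2 kcal/mol); these numbers are on the change of level alone, not on how true either level is. Worked on this pair: a move of 0.3 kcal/mol, within the allowance of 0.3 kcal/mol; the pair's order holds: the ethyl member has the lower barrier at M06-2X/def2-TZVP and at ωB97M-V/def2-TZVP.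

How often such an estimate holds was counted on some computed cases of the class; for further cases it may hold less often.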